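Two molecules can join in four ways here: which choice goes with the barrier, the alkene carbon that ends up on oxygen, or endo against exo?

Look at the partners, `CC(C)/[CH:6]=[S+:5]/[O-:8]` and `CS(=O)(=O)/[CH:3]=[CH:9]/C`. One has C6 carrying the isopropyl group and double-bonded to S5, with S5 drawn with a positive charge and O8 on S5 drawn with a negative one. The other has C3 carrying the methylsulfonyl group and C9 carrying the methyl group, with a double bond between them. Which atoms make the new bonds? C6 and O8, the two ends of the chain through S5, each bond to one carbon of that double bond, and a ring of five atoms closes. You can pair them in two ways. C6-C9 and O8-C3 form in one pairing, which puts the methylsulfonyl-bearing carbon at oxygen. C6-C3 and O8-C9 form in the other, which puts that carbon at carbon. Either way, C6-S5 and C3-C9 drop to single bonds. Each pairing comes in an endo and an exo form. The endo path with the methylsulfonyl-bearing carbon at oxygen leads to `CC(C)[C@@H]1SO[C@H](S(C)(=O)=O)[C@H]1C`, and the endo path with that carbon at carbon leads to `CC(C)[C@H]1SO[C@H](C)[C@H]1S(C)(=O)=O`. The exo path with that carbon at oxygen leads to `CC(C)[C@H]1SO[C@H](S(C)(=O)=O)[C@H]1C`, and the exo path with that carbon at carbon leads to `CC(C)[C@@H]1SO[C@H](C)[C@H]1S(C)(=O)=O`.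

So you have three questions. How far have the new bonds come at each transition state? How high is each barrier? And what goes along with the barrier?

Before you walk the paths, fix the terms. The bond orders are of Wiberg's kind, in the IAO basis and the charges are IAO charges, at B3LYP-D3(BJ)/def2-SVP.

Begin with the endo path with the methylsulfonyl-bearing carbon at oxygen. How far along is it? On average the two forming bonds stand at 38% of their change in bond order at the transition state of the endo methylsulfonyl-bearing carbon at oxygen path, and the transition state of the endo methylsulfonyl-bearing carbon at oxygen path is early. The alkene carbons carry -0.30 e on C3 at the transition state of the endo methylsulfonyl-bearing carbon at oxygen path and -0.13 e on C9. The same structure shows a synchronicity of 0.84 at the transition state of the endo methylsulfonyl-bearing carbon at oxygen path. And how high is it? The level is ωB97M-V/def2-TZVP//B3LYP-D3(BJ)/def2-SVP in the gas phase and the energies are given in electronic energy, unless something else is named; a barrier is counted from the separated molecules. This path has a barrier of 18.9 kcal/mol in electronic energy above the separated molecules at ωB97M-V/def2-TZVP//B3LYP-D3(BJ)/def2-SVP in the gas phase on the endo methylsulfonyl-bearing carbon at oxygen path.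

Now take the endo path with that carbon at carbon. Here, on average the two forming bonds stand at 40% of their change in bond order at the transition state of the endo methylsulfonyl-bearing carbon at carbon path, and the transition state of the endo methylsulfonyl-bearing carbon at carbon path is central. The alkene carbons carry -0.47 e on C3 at the transition state of the endo methylsulfonyl-bearing carbon at carbon path and 0.00 e on C9. You also find a synchronicity of 0.89 at the transition state of the endo methylsulfonyl-bearing carbon at carbon path. The path comes to a barrier of 14.3 kcal/mol in electronic energy above the separated molecules at ωB97M-V/def2-TZVP//B3LYP-D3(BJ)/def2-SVP in the gas phase on the endo methylsulfonyl-bearing carbon at carbon path.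

Go over to exo, with the carbon at oxygen. In the calculation, on average the two forming bonds stand at 39% of their change in bond order at the transition state of the exo methylsulfonyl-bearing carbon at oxygen path, and the transition state of the exo methylsulfonyl-bearing carbon at oxygen path is early. The alkene carbons carry -0.29 e on C3 at the transition state of the exo methylsulfonyl-bearing carbon at oxygen path and -0.14 e on C9. The structure shows a synchronicity of 0.86 at the transition state of the exo methylsulfonyl-bearing carbon at oxygen path. This path has a barrier of 17.9 kcal/mol in electronic energy above the separated molecules at ωB97M-V/def2-TZVP//B3LYP-D3(BJ)/def2-SVP in the gas phase on the exo methylsulfonyl-bearing carbon at oxygen path.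

The fourth path is exo, with the carbon at carbon. Once again you ask how far the bonds have come: on average the two forming bonds stand at 38% of their change in bond order at the transition state of the exo methylsulfonyl-bearing carbon at carbon path, and the transition state of the exo methylsulfonyl-bearing carbon at carbon path is early. The alkene carbons carry -0.46 e on C3 at the transition state of the exo methylsulfonyl-bearing carbon at carbon path and -0.01 e on C9. You also read a synchronicity of 0.92 at the transition state of the exo methylsulfonyl-bearing carbon at carbon path. The path shows a barrier of 14.2 kcal/mol in electronic energy above the separated molecules at ωB97M-V/def2-TZVP//B3LYP-D3(BJ)/def2-SVP in the gas phase on the exo methylsulfonyl-bearing carbon at carbon path.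

Set the four side by side. The lowest barriers in electronic energy above the separated molecules at ωB97M-V/def2-TZVP//B3LYP-D3(BJ)/def2-SVP in the gas phase in the series are about the same: 14.2 kcal/mol on the exo methylsulfonyl-bearing carbon at carbon path and 14.3 kcal/mol on the endo methylsulfonyl-bearing carbon at carbon path. The barrier in electronic energy above the separated molecules at ωB97M-V/def2-TZVP//B3LYP-D3(BJ)/def2-SVP in the gas phase of the endo methylsulfonyl-bearing carbon at carbon path and that of the exo methylsulfonyl-bearing carbon at carbon path lie 0.1 kcal/mol apart, which counts as about the same. The exo methylsulfonyl-bearing carbon at carbon path and the endo methylsulfonyl-bearing carbon at carbon path lie too close to name a winner. What about the paths with the carbon at oxygen? Going from the exo methylsulfonyl-bearing carbon at carbon path to the exo methylsulfonyl-bearing carbon at oxygen path raises the barrier in electronic energy above the separated molecules at ωB97M-V/def2-TZVP//B3LYP-D3(BJ)/def2-SVP in the gas phase by 3.7 kcal/mol, from 14.2 kcal/mol to 17.9 kcal/mol. For the endo one, going from the exo methylsulfonyl-bearing carbon at carbon path to the endo methylsulfonyl-bearing carbon at oxygen path raises the barrier in electronic energy above the separated molecules at ωB97M-V/def2-TZVP//B3LYP-D3(BJ)/def2-SVP in the gas phase by 4.7 kcal/mol, from 14.2 kcal/mol to 18.9 kcal/mol.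

Turn to the atom that makes a new bond on every path. In rising order of the charge on O8 at the transition state: the endo methylsulfonyl-bearing carbon at oxygen path, -0.71 e, and the exo methylsulfonyl-bearing carbon at oxygen path, -0.71 e, about the same; the exo methylsulfonyl-bearing carbon at carbon path, -0.68 e, and the endo methylsulfonyl-bearing carbon at carbon path, -0.67 e, about the same. Does the charge on O8 at the transition state go along with the barrier here?

Among the four paths, in every pair that differs in both, the lower barrier in electronic energy above the separated molecules at ωB97M-V/def2-TZVP//B3LYP-D3(BJ)/def2-SVP in the gas phase goes with the less negative charge on O8 at the transition state.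

Now the reaction energies. For `CC(C)[C@@H]1SO[C@H](S(C)(=O)=O)[C@H]1C` you get a reaction energy on the endo methylsulfonyl-bearing carbon at oxygen path of -34.4 kcal/mol in electronic energy between the separate, relaxed molecules of the two sides at ωB97M-V/def2-TZVP//B3LYP-D3(BJ)/def2-SVP in the gas phase. For `CC(C)[C@H]1SO[C@H](C)[C@H]1S(C)(=O)=O` you get a reaction energy on the endo methylsulfonyl-bearing carbon at carbon path of -35.8 kcal/mol in electronic energy between the separate, relaxed molecules of the two sides at ωB97M-V/def2-TZVP//B3LYP-D3(BJ)/def2-SVP in the gas phase. For `CC(C)[C@H]1SO[C@H](S(C)(=O)=O)[C@H]1C` you get a reaction energy on the exo methylsulfonyl-bearing carbon at oxygen path of -35.3 kcal/mol in electronic energy between the separate, relaxed molecules of the two sides at ωB97M-V/def2-TZVP//B3LYP-D3(BJ)/def2-SVP in the gas phase. For `CC(C)[C@@H]1SO[C@H](C)[C@H]1S(C)(=O)=O` you get a reaction energy on the exo methylsulfonyl-bearing carbon at carbon path of -38.8 kcal/mol in electronic energy between the separate, relaxed molecules of the two sides at ωB97M-V/def2-TZVP//B3LYP-D3(BJ)/def2-SVP in the gas phase. Does the reaction energy go along with the barrier here?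

Among the four paths, in every pair that differs in both, the lower barrier in electronic energy above the separated molecules at ωB97M-V/def2-TZVP//B3LYP-D3(BJ)/def2-SVP in the gas phase goes with the lower reaction energy between the separate, relaxed molecules of the two sides; in one further pair the barrier differs though the reaction energy does not.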